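The bonds that have to be made and broken go by the atom labels of this reaction, `CO[B:1](OC)[CH2:9][CH:4]=[CH2:3].c1coc([CH:7]=[O:2])n1>>CO[B:1](OC)[O:2][C@H:7](c1ncco1)[CH2:3][CH:4]=[CH2:9]`: C3-C7 and B1-O2 form, and C9-B1 breaks. As drawn, from left to right, this step is an allylboration of an aldehyde. Two molecules stand on the left. One is the dimethyl allylboronate `[CH2:3]=[CH:4][CH2:9][B:1](OC)OC`, in which B1 carries two methoxy groups and is bound to the methylene carbon C9 of the allyl chain; the chain ends in the double bond C3-C4, with C3 as its terminal methylene. The other is an aldehyde on an oxazole ring, `[O:2]=[CH:7]c1ncco1`, in which C7 is the carbonyl carbon, O2 is the carbonyl oxygen, and C7 stands on the carbon between the nitrogen and the oxygen of the oxazole ring. One molecule stands on the right, the borate `[CH2:9]=[CH:4][CH2:3][C@H:7]([O:2][B:1](OC)OC)c1ncco1`, in which B1 carries three oxygens: the two of the methoxy groups and O2. C7 is a stereocentre in this molecule, drawn as one configuration, and it carries O2, its hydrogen, the oxazole ring and C3. The allyl chain is attached through the opposite end from the one on the left, and C9 is now the terminal methylene. C3-C4 drops to a single bond, C4-C9 rises to a double bond, and O2-C7 drops to a single bond. B1, O2, C7, C3, C4 and C9 are the six atoms of the ring of reacting atoms. Energies, geometries and harmonic frequencies alike come from B3LYP-D3(BJ)/def2-SVP, gas phase; the class is one in which two molecules become one; for both reaction energies the reactant side's energy is taken off the product side's: a difference between the separate, relaxed molecules of the two sides. This step's reaction energy: -45.3 kcal/mol in electronic energy, -42.0 kcal/mol with zero-point energy; the correction is +3.3 kcal/mol. Zero-point energy is what vibrations hold even at absolute zero; one molecule made from two has more vibrations than the two had together. Over all 22,029 computed steps in which two molecules become one, whatever their class, none larger than 28 non-hydrogen atoms, around a median of +4.5 kcal/mol, four in five of the corrections lie from +3.4 kcal/mol to +5.6 kcal/mol; a step of an unknown class can go by this: add 4.5 kcal/mol to its electronic reaction energy, give or take 1.1 kcal/mol. That count is mostly of cycloadditions, though, and a whole class of any kind can lie outside its margin. Counting this class alone, 98 steps give a median correction of +4.0 kcal/mol, four in five between +3.3 kcal/mol and +4.6 kcal/mol; this step's own correction lies at the lower end of that range. For a further step of the class: add 4.0 kcal/mol to its electronic reaction energy to obtain the one with zero-point energy; margin 0.7 kcal/mol, that range's farthest reach from its median; it is the correction's spread that the margin measures: how accurate the reaction energy is at this level is another matter. On this step, by the count of molecules alone, -45.3 kcal/mol plus 4.5 kcal/mol gives -40.8 kcal/mol, 1.2 kcal/mol from the computed -42.0 kcal/mol: outside the count's margin of 1.1 kcal/mol. Worked with the class's median, -45.3 kcal/mol plus 4.0 kcal/mol comes to -41.3 kcal/mol, 0.7 kcal/mol from the computed -42.0 kcal/mol, inside the class's margin of 0.7 kcal/mol; on this step the class's rule is the closer of the two.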